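`C[NH:1][C:2]#N.C[C:5](C)=[CH:3]N`

A ring of four reacting atoms, N1, C2, C5 and C3, stands at the saddle point of `C[NH:1][C:2]#N.C[C:5](C)=[CH:3]N>>C[C:5](C)([C:2]#N)[CH:3](N)[NH:1]C`. A class here gathers steps in which the same bonds change; in this step a carbon-carbon bond forms, a carbon-nitrogen bond forms, a carbon-nitrogen bond breaks and a carbon-carbon double bond becomes a single bond; its fellow members are steps that start from two molecules, from a public data set, recomputed here. The class takes in which changing bonds share an atom and leaves out all else in a structure; in size the members go up to 10 non-hydrogen atoms.

What are the two molecules that meet? The first, `C[NH:1][C:2]#N`, is methylcyanamide. N1 bears a methyl group and a hydrogen, and its third bond runs to C2, the carbon of the cyano group. The second, `C[C:5](C)=[CH:3]N`, is an enamine. C5 bears two methyl groups and is double-bonded to C3, and C3 bears a hydrogen and an amino group.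

Which bonds change, and between which atoms? N1-C2 breaks, which parts the cyano group from N1. N1-C3 forms, joining N1 to the carbon that bears the amino group. C2-C5 forms, joining the cyano carbon to the carbon that bears the two methyl groups. C5-C3 drops to a single bond.

What is new in the product, `C[NH:1][CH:3](N)[C:5](C)(C)[C:2]#N`? Two molecules have become one, with C2-C5 and N1-C3 as its new bonds. C5 now bears two methyl groups, the cyano group and C3. C3 now bears a hydrogen, the amino group and the methylamino group through N1.

In this class two molecules meet at the saddle point; level, geometries and harmonic frequencies: B3LYP-D3(BJ)/def2-SVP; ideal gases, 298.15 K, 1 atm each; barriers count from the separated molecules. To the electronic barrier are added the changes in zero-point energy and thermal enthalpy and the entropy term, which is minus the temperature times the change in entropy. For this step the calculation gives 37.2 kcal/mol in electronic energy and 51.4 kcal/mol in free energy: its correction is +14.2 kcal/mol. The entropy term alone comes to +13.9 kcal/mol: at the saddle point two molecules move as one unit, and free motion has turned into vibration. 210 steps of the class are counted: their median correction is +14.1 kcal/mol, and four of five run from +12.6 kcal/mol to +15.5 kcal/mol; this step's correction lies inside that range. A margin of 1.5 kcal/mol around the electronic barrier plus 14.1 kcal/mol took in at least four in five of these steps: keep it for a further step. 37.2 kcal/mol plus 14.1 kcal/mol makes 51.3 kcal/mol; computed: 51.4 kcal/mol; the gap, 0.1 kcal/mol, lies inside the margin.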